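`CC[C:7]#[N+:9][N-:3]C.Cl[C:6]#[CH:5]`

Two bonds have to be made here: C7-C6 forms and N3-C5 forms. Nothing is broken outright. I start from `CC[C:7]#[N+:9][N-:3]C` and `Cl[C:6]#[CH:5]`. In the first molecule C7 carries the ethyl group and is triply bonded to N9. N9 has the positive formal charge. N3, next to it, has the negative one and a methyl group. In the second molecule C6 carries the chlorine and C5 carries a hydrogen.

I join the ends. C7 goes to the chlorinated carbon, N3 goes to the carbon with the hydrogen. That closes a five-membered ring, `CC[c:7]1[n:9][n:3](C)[cH:5][c:6]1Cl`. The ring atoms are C7, N9, N3, C5 and C6. The ethyl group and the chlorine end up on neighbouring ring carbons. The formal charges are gone in the drawn product.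

Now I need energies, and a convention for them. Let me fix it: what follows is electronic energy at B3LYP-D3(BJ)/def2-SVP in the gas phase wherever nothing else is named, with each barrier counted from the complex of the two partners. The saddle point and the minima on both sides of it were optimised there. Every other level is a single point on those structures.

How high is the barrier at the geometry's own level? For the approach of the two partners the calculation finds a barrier in electronic energy above the complex of the two partners at B3LYP-D3(BJ)/def2-SVP in the gas phase that comes to 10.4 kcal/mol. What comes back on the product side? I get a reaction energy in electronic energy between the minima at the two ends of the path at B3LYP-D3(BJ)/def2-SVP in the gas phase that comes to -110.1 kcal/mol.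

What does another basis set with the same functional say? The single points yield a barrier in electronic energy above the complex of the two partners at B3LYP-D3(BJ)/6-31G(d)//B3LYP-D3(BJ)/def2-SVP in the gas phase that comes to 9.4 kcal/mol. The ring closure then has a reaction energy in electronic energy between the minima at the two ends of the path at B3LYP-D3(BJ)/6-31G(d)//B3LYP-D3(BJ)/def2-SVP in the gas phase that comes to -111.5 kcal/mol.

Next level in line. Here the result is a barrier in electronic energy above the complex of the two partners at M06-2X/6-311+G(d,p)//B3LYP-D3(BJ)/def2-SVP in the gas phase that comes to 12.3 kcal/mol. As a shift: set against B3LYP-D3(BJ)/def2-SVP, M06-2X/6-311+G(d,p)//B3LYP-D3(BJ)/def2-SVP raises the barrier, counted from the complex of the two partners, by 1.9 kcal/mol, both in electronic energy in the gas phase. For the whole step I note a reaction energy in electronic energy between the minima at the two ends of the path at M06-2X/6-311+G(d,p)//B3LYP-D3(BJ)/def2-SVP in the gas phase that comes to -111.8 kcal/mol.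

One level is left. Its single points come out with a barrier in electronic energy above the complex of the two partners at ωB97X-D/6-311+G(d,p)//B3LYP-D3(BJ)/def2-SVP in the gas phase that comes to 12.8 kcal/mol. The step as a whole has a reaction energy in electronic energy between the minima at the two ends of the path at ωB97X-D/6-311+G(d,p)//B3LYP-D3(BJ)/def2-SVP in the gas phase that comes to -114.3 kcal/mol. And the shift: set against B3LYP-D3(BJ)/def2-SVP, ωB97X-D/6-311+G(d,p)//B3LYP-D3(BJ)/def2-SVP raises the barrier, counted from the complex of the two partners, by 2.4 kcal/mol, both in electronic energy in the gas phase.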